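I start with what is drawn. The reactant is `C[NH:6][C:2](=[O:8])[CH:5]=O`. C2 is an amide carbon. It carries the oxygen O8 by a double bond, the nitrogen N6 with its methyl group and its hydrogen, and the aldehyde carbon C5. C5 holds its own oxygen and a hydrogen. So two carbonyl carbons sit side by side, joined through C2-C5.

Now the product, `C[NH:6][C-:2]=[O+:8][CH:5]=O`. The formyl group has moved. The bond C2-C5 breaks. The bond O8-C5 forms. C5 leaves the carbon and lands on the oxygen next to it. As drawn, C2 ends with a negative formal charge and O8 with a positive one. N6 stays on C2 throughout.

What does the saddle point look like? C5 is passed from C2 to O8, and these three labelled atoms form a ring there. N6 stands outside that ring.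

The saddle point and the minima on both sides were optimised at B3LYP-D3(BJ)/def2-SVP. Every other level is a single point on those geometries. My questions are plain. How high is the barrier at the geometry's own level? What comes out when the dispersion term is left away? What comes out at ωB97M-V/def2-TZVP?

I fix the convention now: unless something else is named, an energy here is an electronic energy at B3LYP-D3(BJ)/def2-SVP in the gas phase, and a barrier is counted from the minimum at the reactant end of the path.

For the shift of the formyl group, with the saddle point and the minima on both sides kept as optimised at B3LYP-D3(BJ)/def2-SVP, the barrier in electronic energy above the minimum at the reactant end of the path in the gas phase comes to 56.2 kcal/mol at B3LYP-D3(BJ)/def2-SVP, 55.4 kcal/mol at B3LYP/def2-SVP and 54.1 kcal/mol at ωB97M-V/def2-TZVP.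

Next the reaction energies, in the same order of levels. Between the two ends the calculation finds a reaction energy of 36.6 kcal/mol in electronic energy between the minima at the two ends of the path at B3LYP-D3(BJ)/def2-SVP in the gas phase. I then note a reaction energy of 35.9 kcal/mol in electronic energy between the minima at the two ends of the path at B3LYP/def2-SVP//B3LYP-D3(BJ)/def2-SVP in the gas phase. The third entry is a reaction energy of 33.2 kcal/mol in electronic energy between the minima at the two ends of the path at ωB97M-V/def2-TZVP//B3LYP-D3(BJ)/def2-SVP in the gas phase.

Now the shifts against the geometry's own level. As for the dispersion term, at B3LYP-D3(BJ)/def2-SVP, in electronic energy, the D3(BJ) dispersion term moves the barrier, counted from the minimum at the reactant end of the path, by 0.9 kcal/mol, which counts as about the same. As for the other level, in electronic energy in the gas phase, the change from B3LYP-D3(BJ)/def2-SVP to ωB97M-V/def2-TZVP//B3LYP-D3(BJ)/def2-SVP lowers the barrier, counted from the minimum at the reactant end of the path, by 2.1 kcal/mol.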